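Take the reaction as drawn, and read off which groups sit on and next to the reacting atoms: `[CH3:6][OH:3].COc1cccc([C:4](C(F)F)=[O:2])c1>>[CH2:6]=[O:3].COc1cccc([C@H:4](C(F)F)[OH:2])c1`. The step drawn here, read from left to right, is an uncatalysed transfer of two hydrogens from an alcohol to a carbonyl group.

What does the alcohol bring? It is methanol, `[CH3:6][OH:3]`. Its carbon, C6, carries three hydrogens, one of them named H6, and its oxygen, O3, carries H3. There is no further carbon and no ring on this molecule.

And the other partner? The carbonyl group belongs to the ketone `COc1cccc([C:4](=[O:2])C(F)F)c1`. Its carbon is C4, joined by a double bond to O2. Besides O2, C4 has two neighbours: a difluoromethyl group, whose carbon bears two fluorines, and a benzene ring. That ring carries a methoxy group in the meta position relative to C4. Neither C4 nor O2 bears a hydrogen in this molecule.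

Which bonds change? Two bonds break: H6-C6 and O3-H3. Two bonds form: H6-C4 and H3-O2. You can follow each hydrogen by its label: H6 passes from carbon to carbon, from C6 to C4, and H3 passes from oxygen to oxygen, from O3 to O2. Two further bonds change their order: C6-O3 rises to a double bond, and C4-O2 drops to a single bond. No bond inside the benzene ring, the methoxy group or the difluoromethyl group changes.

What is new in the products? Methanol has become formaldehyde, `C=O`, and the ketone has become the secondary alcohol `COc1cccc([C@@H:4]([OH:2])C(F)F)c1`, in which C4 bears four different substituents and is drawn with one configuration.

On geometries from B3LYP-D3(BJ)/def2-SVP throughout: electronic energies in the gas phase, with barriers from the separated molecules.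

Between B3LYP/def2-SVP and B3LYP-D3(BJ)/def2-SVP this step's barrier moves by -4.9 kcal/mol: from 27.1 kcal/mol to 22.2 kcal/mol.

Over 38 steps of the class, computed alike, that change has a median of -4.9 kcal/mol; its middle eight tenths run from -7.0 kcal/mol to -4.0 kcal/mol: this step lies inside that span.

For a next step of this class computed alike: add the class's median to the barrier at B3LYP/def2-SVP and allow for 2.1 kcal/mol: so near the sum came to the barrier at B3LYP-D3(BJ)/def2-SVP in eight of ten or more of these steps.

Held against this step: the sum, 22.2 kcal/mol, lies 0.0 kcal/mol from the barrier at B3LYP-D3(BJ)/def2-SVP, 22.2 kcal/mol: inside the allowance. On the same geometries the more reliable ωB97M-V/def2-TZVP gives this step a barrier of 31.3 kcal/mol.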